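Which bonds change in this step, and what sits at the reacting atoms: `C[CH2:4][OH:1].C[C@H](c1ccccn1)[CH:6]=[O:9]>>C[CH:4]=[O:1].C[C@H](c1ccccn1)[CH2:6][OH:9]`?

The step drawn here, read from left to right, is an uncatalysed transfer of two hydrogens from an alcohol to a carbonyl group.

Two bonds have to be made, H4-C6 and H1-O9, and two have to be broken, H4-C4 and O1-H1. On the left stands ethanol. Its C4 carries a methyl group, a second hydrogen and H4, and its O1 carries H1. Its partner is an aldehyde: C6 bears one hydrogen and a double bond to O9, and its remaining bond runs to a carbon that is a stereocentre. That carbon carries a methyl group, a hydrogen and a pyridine ring, attached at the ring carbon next to the nitrogen. H4 passes from C4 to C6, and H1 passes from O1 to O9. C4-O1 rises to a double bond, and ethanol becomes acetaldehyde. C6-O9 drops to a single bond, and the aldehyde becomes an alcohol in which C6 carries two hydrogens, the former H4 among them, and O9 carries the former H1.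

The level is B3LYP-D3(BJ)/def2-SVP throughout, and the kind of energy is electronic; the zero of every barrier is the separated molecules; the structures are the gas-phase ones throughout, and a solvent model is laid on them in single-point calculations. In the gas phase this step's barrier is 18.4 kcal/mol; in a conductor-like polarizable continuum model of toluene it is 19.8 kcal/mol; the shift with the change of medium is +1.4 kcal/mol. Taking the 249 counted steps of the class together, a median shift of +1.4 kcal/mol is found, and a span of +1.0 kcal/mol to +1.7 kcal/mol for eight of ten; this step, itself counted, lies within that span. Should a further step of the class come up, the barrier in the gas phase plus 1.4 kcal/mol serves as the estimate of the one in the conductor-like model of toluene; the margin on that is 0.4 kcal/mol, the span's greatest distance from the median; what the margin covers is the shift's spread among the counted steps, not a model's error. Put to this step, the rule gives 18.4 kcal/mol plus 1.4 kcal/mol, or 19.8 kcal/mol: to the tenth the barrier computed in the conductor-like model of toluene; with nothing added the gap would be 1.4 kcal/mol. B3LYP-D3(BJ)/def2-SVP puts this step's gas-phase barrier too low: on the same geometries ωB97M-V/def2-TZVP gives 26.4 kcal/mol.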